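`C/[CH:9]=[N+:6](/C)[O-:4].CS(=O)(=O)[C:3]#[N:5]>>CS(=O)(=O)[C:3]1=[N:5][C@@H:9](C)[N:6](C)[O:4]1`

`C=C/[CH:9]=[N+:6](/C)[O-:4].CS(=O)(=O)[C:3]#[N:5]>>C=C[C@H:9]1[N:6](C)[O:4][C:3](S(C)(=O)=O)=[N:5]1`

Read from left to right, both reactions drawn here are of one class: each is a 1,3-dipolar cycloaddition of a nitrone to a cyano group.

One group is all that separates the two structures: the methyl member carries a methyl group on C9 of the nitrone, and the vinyl member carries a vinyl group on that same carbon. The rest of the drawing is shared. The nitrone is the chain C9, N6, O4, with a C9-N6 double bond, a plus charge on N6, a minus charge on O4 and a methyl group on N6; C9 also holds one hydrogen. Its partner is methanesulfonyl cyanide: a methylsulfonyl group on C3 of a cyano group, with C3 triple-bonded to N5. In both reactions two bonds form, C9-N5 and O4-C3. C9-N6 drops to a single bond, N5-C3 is left as a double bond, and no bond is drawn as breaking. The changed group sits directly on C9, an atom that takes on a new bond. The carbon-carbon double bond of the vinyl group stands in its product as drawn in the nitrone. Each product is a five-membered ring of O4, C3, N5, C9 and N6. C3 carries the methylsulfonyl group, N6 its methyl group, and C9 a hydrogen and the methyl or vinyl group; the charges are gone.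

The numbers compared are electronic energies in the gas phase; each structure is the one optimised at B3LYP-D3(BJ)/def2-SVP, whatever the level of its energy; the two barriers have one kind of zero: the separated molecules; no lower barrier is named where the two lie within 1.0 kcal/mol.

The barriers at M06-2X/def2-TZVP are 5.2 kcal/mol for the methyl member and 7.8 kcal/mol for the vinyl member: the two lie 2.6 kcal/mol apart, and the methyl member has the lower barrier.

For the methyl member the barrier at ωB97M-V/def2-TZVP is 4.3 kcal/mol, for the vinyl member it is 6.5 kcal/mol: the methyl member has the lower one, by 2.2 kcal/mol.

The barriers move by -0.9 kcal/mol for the methyl member and by -1.3 kcal/mol for the vinyl member between M06-2X/def2-TZVP and ωB97M-V/def2-TZVP; with its sign, as the vinyl member's barrier less the methyl member's, the gap reads +2.6 kcal/mol and then +2.2 kcal/mol: a move of 0.4 kcal/mol.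

Across 46 counted pairs of 40 reactions in this class, the median size of a barrier's move is 1.3 kcal/mol, that of a gap's move 0.3 kcal/mol; 0.5 kcal/mol or less holds for eight of ten gaps; of the 31 pairs whose gap is called at M06-2X/def2-TZVP, the order is kept at ωB97M-V/def2-TZVP by 29, turned round by none and too close to call for 2; this pair is among those counted.

Should a further pair of this class come up, the gap at M06-2X/def2-TZVP carries over to ωB97M-V/def2-TZVP as it is, within 0.5 kcal/mol in eight cases of ten; a single barrier is another matter: its median move, 1.3 kcal/mol, is at least twice the gap's, 0.3 kcal/mol; these numbers leave aside how near either level comes to the truth.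

With 0.4 kcal/mol, the move of this pair's gap lies within the 0.5 kcal/mol that eight of ten keep; the methyl member has the lower barrier at M06-2X/def2-TZVP and at ωB97M-V/def2-TZVP alike: the order holds.

How often such an estimate holds was counted on some computed cases of the class; for further cases it may hold less often.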